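On the board we have the drawn structures: `C[c:5]1[n:3][n:4][c:11](-c2ccc(cc2)C(=O)NCc2csc(n2)NC(c2nocc2)=O)[n:2][n:8]1.C1[CH:9]=[CH:1]C1>>O=C(Nc1nc(cs1)CNC(c1ccc(cc1)[C@@:11]12[N:4]=[N:3][C@:5]([C@@H:1]3CC[C@H:9]23)([N:8]=[N:2]1)C)=O)c1nocc1`.

The reaction is a cycloaddition of an alkene to a tetrazine, as far as the bicycle that still holds nitrogen.

Let us read the left side slowly. The substrate carries a six-membered ring of four nitrogens and two carbons. One of those carbons bears a methyl group and the other bears an aryl ring. In our labels the methyl-bearing carbon is C5 and the aryl-bearing carbon is C11. The cyclobutene is a four-membered ring with one double bond. That double bond joins C1 and C9. On the right side, C11-C9 and C5-C1 are new bonds, C9-C1, C5-N3, C5-N8, N4-C11 and C11-N2 each drop to a single bond, and N3-N4 and N2-N8 each rise to a double bond.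

Before we look at any calculation, let us follow somebody who reasoned from the drawing. The forecaster was given the drawings, the changing bonds, the method and the questions, and no number. The forecaster reasoned that the filled orbital of the alkene would donate into a low-lying empty orbital of the substrate. It judged the cyclobutene only moderately activated. The forecaster expected the methyl group on C5 to deactivate the ring slightly. It expected the aryl group to give up part of its conjugation at a pyramidal C11. The forecaster argued that the attraction within the bound partners would be partly lost at the saddle point, and that this should add to the barrier. From these points the forecaster inferred a figure for the barrier.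

The forecaster also expected the two new bonds to differ only slightly in length at the saddle point. It reasoned that the alkene was symmetric and that the two ring carbons differed modestly. It thought bonding at C5 would leave electron density at C11, where the aryl ring could stabilise it. It concluded that C5-C1 should be the shorter of the two.

Now to the calculation. We fix one frame for the energies: the zero is the partners' complex, with gas-phase electronic energy.

A neural network potential named OrbMol v2 yielded energies and coordinates. The potential was fitted to ωB97M-V/def2-TZVPD. A small network trained on like steps at the potential's target DFT level corrected both geometries and energies.

How high is the saddle point? The computation shows a barrier of 15.3 kcal/mol. The blind guess of 17.5 kcal/mol for the barrier ended up 2.2 kcal/mol too high. A single arrangement and conformer of the partners was followed, and a lower one may exist.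

For the step as a whole we have a -22.9 kcal/mol reaction energy between the path's two minima.

Next come the bonds, and a word on what we read for them: Wiberg bond orders and charges come from GFN2-xTB. In the cyclobutene we read a bond order of 1.52 for C9-C1 in the transition state. Around C11 the ring has a bond order of 1.24 for N4-C11 and a bond order of 1.23 for C11-N2. Around C5 it has a bond order of 1.23 for C5-N3 and a bond order of 1.22 for C5-N8. Between the nitrogens we find a bond order of 1.54 for N3-N4 and a bond order of 1.55 for N2-N8.

Let us write the product beside this on the board. There the two new bonds come to a C11-C9 distance of 1.55 Å at the end of the path and a C5-C1 distance of 1.54 Å at the end of the path.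

Now the saddle point itself. One new bond shows a bond order of 0.28 for C11-C9 at the saddle point and a C11-C9 distance of 2.18 Å in the transition structure. The forecast of 2.25 Å for C11-C9 proved 0.07 Å too long.

The other new bond shows a bond order of 0.32 for C5-C1 and a C5-C1 distance of 2.11 Å in the transition structure. The forecast of 2.19 Å for C5-C1 lay 0.08 Å too long.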